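I start with what the forecaster had. It saw the structures, the bonds that change, the level and the medium. It saw no number from the calculation. No energy, no length. I take the same view and look at the drawing: `CC(C)(C)C[C:1][Cl:7].C[SiH3:9]>>CC(C)(C)C[C@@H:1]([Cl:7])[SiH2:9]C`.

As drawn, from left to right, this step is an insertion of a singlet carbene into the Si-H bond of a hydrosilane.

Partner A is `CC(C)(C)C[C:1][Cl:7]`, which bears C1 and Cl7, and partner B is `C[SiH3:9]`, which bears H9 and Si9.

On the left, C1 has two neighbours: Cl7 and a methylene carbon that leads on to a tert-butyl group. Si9 has a methyl group and three hydrogens, and H9 is one of those hydrogens. On the right, C1 has four neighbours. Two bonds form, C1-Si9 and C1-H9. Si9-H9 breaks. H9 moves from Si9 to C1. Cl7 stays on C1. The methyl group on Si9 and the tert-butyl end of the chain stay as drawn. I keep that list in mind before any number.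

That is all the drawing gives me. Now the reasoning the forecaster built on it.

The forecaster reasoned that a chlorine lone pair would donate into the empty p orbital of C1. It expected that donation to calm the carbene, so some barrier should remain. The forecaster judged the step strongly exothermic and the match of the two partners good. It concluded that the transition state should be early. The silicon-hydrogen bond should then be stretched only slightly from its normal length. The carbon-silicon distance should still be long. The forecaster guessed one number for the barrier and one for each of those two distances.

I commit to an order now. Geometry comes next, then orbitals, then energies.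

The calculation locates a saddle point with a single imaginary frequency of 110i cm-1. I take the bond that breaks. The optimised structure has an Si9-H9 distance of 1.49 Å at the reactant end of the path. Next comes an Si9-H9 distance of 1.51 Å at the transition state. The forecast of 1.62 Å for Si9-H9 is 0.11 Å longer than the calculated value.

I move to the bond between carbon and silicon. In the calculation I find a C1-Si9 distance of 2.57 Å. The forecast of 2.55 Å for C1-Si9 is 0.02 Å shorter than the calculated value and counts as a hit.

Beside it stands a C1-H9 distance of 2.18 Å. The two new bonds settle at a C1-Si9 distance of 1.92 Å at the product end of the path and a C1-H9 distance of 1.10 Å.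

Which bonds carry the motion of the imaginary mode? Of the stretching of the three forming and breaking bonds in the imaginary mode, C1-Si9 makes up 47%. Of the stretching of the three forming and breaking bonds in the imaginary mode, C1-H9 makes up 53%. Of the stretching of the three forming and breaking bonds in the imaginary mode, Si9-H9 makes up 0%.

Now the orbitals of the two partners. I write down the HOMO of partner A at -6.1 eV at B3LYP-D3(BJ)/def2-SVP and the LUMO of partner A at -2.6 eV at B3LYP-D3(BJ)/def2-SVP. Beside them stand the HOMO of partner B at -8.9 eV at B3LYP-D3(BJ)/def2-SVP and the LUMO of partner B at 1.0 eV at B3LYP-D3(BJ)/def2-SVP. The gap from the HOMO of partner B to the LUMO of partner A at B3LYP-D3(BJ)/def2-SVP, 6.4 eV, is smaller than the gap from the HOMO of partner A to the LUMO of partner B at B3LYP-D3(BJ)/def2-SVP, 7.1 eV.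

Now the energies. Energies are given in enthalpy at ωB97X-D/def2-SVP//B3LYP-D3(BJ)/def2-SVP in the gas phase, unless something else is named, and a barrier is counted from the complex of the two partners. For the whole step the calculation has a reaction energy in enthalpy between the minima at the two ends of the path at ωB97X-D/def2-SVP//B3LYP-D3(BJ)/def2-SVP in the gas phase that comes to -81.7 kcal/mol.

Next I want the height of the climb. With the saddle point and the minima on both sides kept as optimised at B3LYP-D3(BJ)/def2-SVP, the barrier in enthalpy above the complex of the two partners in the gas phase comes to 1.2 kcal/mol at B3LYP-D3(BJ)/def2-SVP, 1.6 kcal/mol at B3LYP-D3(BJ)/def2-TZVP, 1.7 kcal/mol at M06-2X/6-31G(d), 2.6 kcal/mol at ωB97M-V/def2-TZVP and 2.9 kcal/mol at ωB97X-D/def2-SVP. The blind forecast of 6.0 kcal/mol for the barrier in enthalpy above the complex of the two partners at ωB97X-D/def2-SVP//B3LYP-D3(BJ)/def2-SVP in the gas phase lies 3.1 kcal/mol over the calculated value.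

Now the bonds themselves. By bond order is meant the Wiberg bond order in the IAO basis, by charge the IAO charge, at B3LYP-D3(BJ)/def2-SVP. How far have they come? I note a bond order of 0.21 for C1-Si9 at the transition state, a bond order of 0.10 for C1-H9 and a bond order of 0.84 for Si9-H9. The calculation also has a bond order of 1.28 for C1-Cl7.

I go through the progress bond by bond. C1-Si9 has covered 20% of the way to its product bond order. C1-H9 has covered 10% of the way to its product bond order. Si9-H9 has covered 11% of the way to its product bond order. Si9-H9 and C1-H9 are about equally far along at the transition state. The three forming and breaking bonds have made 14% of their change in bond order on average at the transition state. I note a synchronicity of 0.77 at the transition state. The blind forecast that the transition state would be early holds: the saddle point is early.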